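`C=CC[N+:4](=[CH2:1])[O-:6].COB(OC)[C:9]#[CH:5]>>C=CC[N:4]1[CH2:1][CH:5]=[C:9](B(OC)OC)[O:6]1`

`C=CC[N+:4](=[CH2:1])[O-:6].CC(C)(C)[C:9]#[CH:5]>>C=CC[N:4]1[CH2:1][CH:5]=[C:9](C(C)(C)C)[O:6]1`

The two reactions shown share their class: either one, taken from left to right as drawn, is a 1,3-dipolar cycloaddition of a nitrone to an alkyne.

The single change between the two structures is the group on C9: the dimethoxyboryl member carries a boron atom with two methoxy groups there, the tert-butyl member a carbon atom with three methyl groups. On the left-hand side of each reaction stand two molecules. One is the same nitrone in both members, with a methylene carbon C1 double-bonded to N4, an oxygen O6 on N4, and an allyl group as the third substituent of N4; N4 bears a formal positive charge and O6 a formal negative one. The other is a terminal alkyne, whose triple bond C5-C9 joins the hydrogen-bearing C5 to C9. On the right-hand side of each reaction stands one molecule, a ring of five atoms in the sequence N4, C1, C5, C9, O6, with no formal charges. It has two bonds that the left-hand side lacks: C1-C5 and O6-C9 form. The double bond C1-N4 drops to a single bond, and the triple bond C5-C9 drops to a double bond. The changed group is bonded directly to C9 on each side: an atom of the alkyne triple bond on the left, and on the right a ring atom that holds the new bond O6-C9 and the double bond C5-C9.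

Structures are not part of the comparison: reactants and products are those optimised at B3LYP-D3(BJ)/def2-SVP for both levels; only the level changes; the reaction energies stay electronic and in the gas phase; both reaction energies are defined alike: the difference between the separate, relaxed molecules of the two sides, with the left-hand side subtracted; two reaction energies within 1.0 kcal/mol of each other are too close to call; otherwise the more negative one is named as the lower.

The dimethoxyboryl member has a reaction energy of -47.0 kcal/mol at B3LYP-D3(BJ)/def2-SVP, the tert-butyl member one of -53.4 kcal/mol: a difference of 6.4 kcal/mol, and the tert-butyl member lies lower.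

The dimethoxyboryl member's reaction energy at ωB97M-V/def2-TZVP amounts to -46.2 kcal/mol, the tert-butyl member's to -53.1 kcal/mol: the tert-butyl member is lower in reaction energy by 6.9 kcal/mol.

Run the tert-butyl member's reaction forwards and the dimethoxyboryl member's backwards, on paper: the energy of that exchange is the tert-butyl member's reaction energy less the dimethoxyboryl member's.

The step from B3LYP-D3(BJ)/def2-SVP to ωB97M-V/def2-TZVP changes the reaction energy of the dimethoxyboryl member by +0.8 kcal/mol and that of the tert-butyl member by +0.3 kcal/mol; the difference reads -6.4 kcal/mol at B3LYP-D3(BJ)/def2-SVP and -6.9 kcal/mol at ωB97M-V/def2-TZVP and so changes by 0.5 kcal/mol.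

For this class the count runs over 474 pairs, which draw on 451 reactions: the median sizes are 1.0 kcal/mol for the shift of a reaction energy and 0.7 kcal/mol for the change of a difference; in eight pairs out of ten the change stays at 1.9 kcal/mol or less; for the 310 pairs that can be ranked at B3LYP-D3(BJ)/def2-SVP, the ranking at ωB97M-V/def2-TZVP is the same in 280, reversed in 1 and too close to call in 29; the pairs counted for the class include this pair.

Given a further pair from this class, the difference at ωB97M-V/def2-TZVP can be put equal to the one at B3LYP-D3(BJ)/def2-SVP, a rule that is off by 1.9 kcal/mol or less eight times out of ten; in 280 of the 310 ranked pairs the lower member stays the same; one reaction energy alone shifts by 1.0 kcal/mol in the median, more than the 0.7 kcal/mol of a difference but short of double; agreement between the two settings is counted; the accuracy of either level is a separate matter.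

The rule, applied to this pair, misses by 0.5 kcal/mol, within the 1.9 kcal/mol allowed; and the tert-butyl member keeps the lower reaction energy from B3LYP-D3(BJ)/def2-SVP to ωB97M-V/def2-TZVP.

How often such an estimate holds was counted on some computed cases of the class; for further cases it may hold less often.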